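The reactant `C=[C:7]1[O:4][C:9](=O)[C@:1]1(C)c1ccncc1` is built on a four-membered ring. C1 bears a methyl group and a pyridyl ring and is bonded to C7 and C9. C7 bears an exocyclic methylene, C9 bears a carbonyl oxygen, and O4 links C7 to C9. The step as drawn is `C=[C:7]1[O:4][C:9](=O)[C@:1]1(C)c1ccncc1>>C=[C:7]=[O:4].C[C:1](c1ccncc1)=[C:9]=O`. The step drawn here, read from left to right, is a [2+2] cycloreversion of a 4-alkylidene beta-lactone to two ketenes. The bonds C1-C7 and C9-O4 break. C1-C9 rises to a double bond, and O4-C7 rises to a double bond as well.

From these structures the forecaster reasoned that the two ketenes would be high-energy molecules, so that the net step would run uphill. It thought that conjugation with the pyridyl ring would stabilise the disubstituted ketene, and that both the barrier and the reaction energy would sit beneath those of a bare ring. The forecaster argued that the barrier would exceed the reaction energy, because two sigma bonds would break while the developing pi bonds would repay only part of the cost.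

How high does the saddle point lie above the reactant? Several correct numbers describe one and the same saddle point. Throughout, barriers are counted from the reactant at its lowest located minimum; unless something else is named they are given in electronic energy, in the gas phase, at ωB97M-V/def2-TZVP//B3LYP-D3(BJ)/def2-SVP. The calculation arrives at a barrier of 49.7 kcal/mol in electronic energy above the reactant at its lowest located minimum at ωB97M-V/def2-TZVP//B3LYP-D3(BJ)/def2-SVP in the gas phase. For the climb as a whole, the blind forecast of 44.0 kcal/mol for the barrier in electronic energy above the reactant at its lowest located minimum at ωB97M-V/def2-TZVP//B3LYP-D3(BJ)/def2-SVP in the gas phase came out 5.7 kcal/mol too low.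

The kinds of energy can now be taken in turn, starting from this bare electronic value. Zero-point vibration brings a barrier of 47.1 kcal/mol in electronic energy with zero-point energy above the reactant at its lowest located minimum at ωB97M-V/def2-TZVP//B3LYP-D3(BJ)/def2-SVP in the gas phase. The enthalpy of activation is the difference in enthalpy between the saddle point and the reactant, a heat quantity at constant pressure that includes thermal motion. The corresponding entry is a barrier of 47.4 kcal/mol in enthalpy above the reactant at its lowest located minimum at ωB97M-V/def2-TZVP//B3LYP-D3(BJ)/def2-SVP in the gas phase. Free energy comes next, as a barrier of 47.1 kcal/mol in free energy (harmonic, 1 atm) above the reactant at its lowest located minimum at ωB97M-V/def2-TZVP//B3LYP-D3(BJ)/def2-SVP in the gas phase. On the other standard state the entry reads as a barrier of 47.1 kcal/mol in free energy (harmonic, 1 M) above the reactant at its lowest located minimum at ωB97M-V/def2-TZVP//B3LYP-D3(BJ)/def2-SVP in the gas phase. The treatment of the low modes then brings in a barrier of 47.0 kcal/mol in free energy (low modes after Grimme, 1 atm) above the reactant at its lowest located minimum at ωB97M-V/def2-TZVP//B3LYP-D3(BJ)/def2-SVP in the gas phase. Its counterpart on the other standard state is a barrier of 47.0 kcal/mol in free energy (low modes after Grimme, 1 M) above the reactant at its lowest located minimum at ωB97M-V/def2-TZVP//B3LYP-D3(BJ)/def2-SVP in the gas phase. Going from electronic energy to free energy (low modes after Grimme, 1 atm) at B3LYP-D3(BJ)/def2-SVP in the gas phase lowers the barrier, counted from the reactant at its lowest located minimum, by 2.7 kcal/mol.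

The reactant at its lowest located minimum is one zero of the count, and the minimum at the reactant end of the path is another. Counted from there, the path has a barrier of 48.9 kcal/mol in electronic energy above the minimum at the reactant end of the path at ωB97M-V/def2-TZVP//B3LYP-D3(BJ)/def2-SVP in the gas phase.

Beyond the saddle point the path leads to the two ketenes. The smaller basis shows a reaction energy in electronic energy between the minima at the two ends of the path at B3LYP-D3(BJ)/def2-SVP in the gas phase that comes to 18.5 kcal/mol. The path also has a reaction energy in electronic energy between the minima at the two ends of the path at ωB97M-V/def2-TZVP//B3LYP-D3(BJ)/def2-SVP in the gas phase that comes to 21.2 kcal/mol. The products show a reaction energy in electronic energy between the separate, relaxed molecules of the two sides at ωB97M-V/def2-TZVP//B3LYP-D3(BJ)/def2-SVP in the gas phase that comes to 26.0 kcal/mol. The blind forecast of 17.0 kcal/mol for the reaction energy in electronic energy between the separate, relaxed molecules of the two sides at ωB97M-V/def2-TZVP//B3LYP-D3(BJ)/def2-SVP in the gas phase came out 9.0 kcal/mol too low.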